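`C1CC1[C:8]#[N+:4][O-:2].CO[C:1]#[CH:6]`

Two bonds to make, C8-C6 and O2-C1, in `C1CC1[C:8]#[N+:4][O-:2].CO[C:1]#[CH:6]>>CO[c:1]1[o:2][n:4][c:8](C2CC2)[cH:6]1`. Nothing has to be broken outright. As drawn, from left to right, this step is a 1,3-dipolar cycloaddition of a nitrile oxide to an alkyne.

Reading the drawing: the nitrile oxide `[O-:2][N+:4]#[C:8]C1CC1` has the cyclopropyl ring on C8, then the chain C8, N4, O2, with the formal plus on N4 and the formal minus on O2. The alkyne `[CH:6]#[C:1]OC` has a methoxy group on C1 and a hydrogen on C6. In `CO[c:1]1[cH:6][c:8](C2CC2)[n:4][o:2]1` the cyclopropyl ring is still on C8, the methoxy group still on C1 and the hydrogen still on C6, and the five atoms C1, O2, N4, C8 and C6 make one ring. C8-N4 and C6-C1 are drawn as triple bonds on the left, N4-O2 as a single link between the two charged atoms; all three stay on as ring bonds on the right. Worth writing down how the ends pair up: O2 goes to the methoxy-bearing C1, and C8 goes to C6, the carbon with the hydrogen. That leaves C6 between C1 and C8 in the ring. The drawn product carries no formal charges.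

Now the path, with two conventions to pin down. What follows is electronic energy at B3LYP-D3(BJ)/def2-SVP in the gas phase, with each barrier counted from the complex of the two partners, wherever nothing else is named. The bond orders are of Wiberg's kind, in the IAO basis.

The pairs to watch are C8 with C6 and O2 with C1: the point at 2% of the stretch of the path in which the bonds change has an electronic energy at B3LYP-D3(BJ)/def2-SVP in the gas phase of 12.9 kcal/mol above the complex of the two partners, with 2.44 Å for C8-C6 (bond order 0.08), 2.73 Å for O2-C1 (0.05).

Where does the transition state lie? The transition state comes at 17% of the stretch of the path in which the bonds change. How far along is it in terms of bond order? At the transition state the two forming bonds stand, on average, at 16% of their change in bond order; under 40% counts as early and over 60% as late, so it is early; the per cent of the stretch measures something else, the place on the way. How high is that saddle point? The calculation finds a barrier of 16.2 kcal/mol in electronic energy above the complex of the two partners at B3LYP-D3(BJ)/def2-SVP in the gas phase. Beside it stands a barrier of 18.4 kcal/mol in electronic energy above the complex of the two partners at ωB97M-V/def2-TZVP//B3LYP-D3(BJ)/def2-SVP in the gas phase.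

Do C8-C6 and O2-C1 change together or one after the other? Along the path O2-C1 lags behind C8-C6. At what point of the stretch does each bond reach the middle of its change? C8-C6 has made half of its change by 36% of the stretch of the path in which the bonds change, and O2-C1 has made half of its change by 62% of that stretch. Along the path the bonds change in one stage.

Back to the same two pairs, C8 with C6 and O2 with C1: the point at 76% of the stretch of the path in which the bonds change has an electronic energy at B3LYP-D3(BJ)/def2-SVP in the gas phase of 41.1 kcal/mol below the complex of the two partners, with 1.49 Å for C8-C6 (bond order 1.09), 1.84 Å for O2-C1 (0.73).

From the point at 76% of that stretch the energy has 41.8 kcal/mol yet to fall to the minimum at the product end of the path. The step comes out with a reaction energy of -82.9 kcal/mol in electronic energy between the minima at the two ends of the path at B3LYP-D3(BJ)/def2-SVP in the gas phase.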